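Let us start with what the forecaster had in front of it: the two structures, the bonds that change, the level, the medium and the question asked. It had no number from the calculation. You start from the same place, so here is the reaction as drawn: `CC(=O)[N-:4]/[N+:6](C)=[N:1]/C.C[Se][CH:3]=[CH2:9]>>C[Se][C@@H:3]1[N:1](C)[N:6](C)[N:4](C(C)=O)[CH2:9]1`.

The step drawn here, read from left to right, is a 1,3-dipolar cycloaddition of an azimine to an alkene.

Partner A is `C/[N:1]=[N+:6](\C)[N-:4]C(C)=O`, which bears N1, N4 and N6, and partner B is `[CH2:9]=[CH:3][Se]C`, which bears C3 and C9.

What can you read off the drawing? N4 carries the acetyl group and a negative formal charge. N6 stands in the middle with a methyl group and a positive formal charge, and N1 carries a methyl group. C3 carries the methylseleno group, and C9 is the methylene end. Two bonds form, N1-C3 and N4-C9. N1-N6 drops to a single bond, and so does C3-C9. The product carries a five-membered ring.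

What would you expect from these structures alone? The forecaster reasoned that the acetyl group would drain charge from N4 and lower the empty orbital of partner A. It reasoned that the selenium group would enrich the alkene and put the largest frontier coefficient on C9. The forecaster concluded that the contact between C9 and N4 would be the more advanced one. The forecaster expected the contact between C3 and N1 to trail, with C3 the less nucleophilic carbon. The forecaster thought that an azimine would be a high-energy dipole and the alkene a well-matched partner, which should keep the barrier down. The forecaster reasoned that so strongly exothermic a ring closure would push the transition state toward the reactant side, and it concluded that the saddle point would be early. Then the forecaster guessed a length for each forming bond and a height for the barrier.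

Now to the calculation. The saddle point has a single imaginary frequency of 341i cm-1, and the path runs in one stage. The shape of the transition state is exo.

How long are the forming bonds? The optimised structure has N1-C3 measuring 2.16 Å at the transition state. The forecast of 2.35 Å for N1-C3 is 0.19 Å longer than the calculated value. At the other end of partner A you find N4-C9 measuring 2.10 Å. For this contact, the forecast of 2.12 Å for N4-C9 is 0.02 Å longer than the calculated value and counts as a hit. In the ring the path ends on N1-C3 measuring 1.45 Å at the product end of the path and N4-C9 measuring 1.46 Å.

Next to lengths stand bond orders, and by bond order is meant the Wiberg bond order in the IAO basis, by charge the IAO charge, at B3LYP-D3(BJ)/def2-SVP. How far have the bonds come at the saddle point? The calculation finds an N1-C3 bond order of 0.36 at the transition state and an N4-C9 bond order of 0.37. Alongside them stand an N1-N6 bond order of 1.33 and a C3-C9 bond order of 1.49. The two forming bonds have made 37% of their change in bond order on average, and along the path N4-C9 and N1-C3 change together. As for the position on the path, the blind forecast that the transition state would be early holds: the saddle point is early.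

Energies come last, and barriers are counted from the separated molecules; unless something else is named they are given in electronic energy, in the gas phase, at ωB97M-V/def2-TZVP//B3LYP-D3(BJ)/def2-SVP. The step as a whole comes to a reaction energy of -50.2 kcal/mol in electronic energy between the separate, relaxed molecules of the two sides at ωB97M-V/def2-TZVP//B3LYP-D3(BJ)/def2-SVP in the gas phase.

What does it cost to bend the two partners into shape, and what comes back? The 9.6 kcal/mol of electronic energy to distort partner A, the 10.5 kcal/mol of electronic energy to distort partner B and the electronic interaction energy of -14.9 kcal/mol between them add up to the barrier of 5.2 kcal/mol in electronic energy above the separated molecules at B3LYP-D3(BJ)/def2-SVP in the gas phase.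

And what does a surrounding continuum do? Going from the gas phase to the SMD (solvation model based on density) continuum model of acetonitrile at B3LYP-D3(BJ)/def2-SVP, in electronic energy, raises the barrier, counted from the separated molecules, by 3.4 kcal/mol. Going from the gas phase to the SMD (solvation model based on density) continuum model of toluene at B3LYP-D3(BJ)/def2-SVP, in electronic energy, moves the barrier, counted from the separated molecules, by 1.0 kcal/mol, which counts as about the same.

So how high is the barrier? Keeping the structures of the saddle point and of the minima on both sides as B3LYP-D3(BJ)/def2-SVP gave them, the barrier in electronic energy above the separated molecules in the gas phase is 5.2 kcal/mol at B3LYP-D3(BJ)/def2-SVP, 11.2 kcal/mol at B3LYP-D3(BJ)/def2-TZVP, 7.8 kcal/mol at M06-2X/6-31G(d), 4.2 kcal/mol at PBE0-D3(BJ)/def2-SVP and 12.6 kcal/mol at ωB97M-V/def2-TZVP. The blind forecast of 12.0 kcal/mol for the barrier in electronic energy above the separated molecules at ωB97M-V/def2-TZVP//B3LYP-D3(BJ)/def2-SVP in the gas phase lies 0.6 kcal/mol under the calculated value and counts as a hit.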